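`COC(=O)[C:9]1=[CH:7][CH:6]=[CH:3]C1.FC(F)[CH:4]=[O:2]`

We start at the board with the ring of six reacting atoms at the saddle point, running C9, C7, C6, C3, O2, C4 and back to C9. The step that passes through this ring is `COC(=O)[C:9]1=[CH:7][CH:6]=[CH:3]C1.FC(F)[CH:4]=[O:2]>>COC(=O)[C@@:9]12C[C@@H:3]([CH:6]=[CH:7]1)[O:2][C@H:4]2C(F)F`. As drawn, from left to right, this step is a hetero-Diels-Alder reaction of a diene with a heterodienophile.

Let us read the drawing. In the five-membered ring on the left, C9-C7 and C6-C3 are the two drawn double bonds, C9 carries the ester group, and an unlabelled methylene carbon links C3 and C9. In the second molecule, C4 carries the difluoromethyl group and is double-bonded to O2. Two bonds form, C9-C4 and C3-O2. C9-C7, C6-C3 and C4-O2 each drop to a single bond, and C7-C6 rises to a double bond. The shape of the saddle point is endo, with difluoromethyl as the reference group, and s-trans at the carbonyl group on C9.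

The saddle point and the minima on both sides are optimised at B3LYP-D3(BJ)/def2-SVP, and every other level on our board is a single point on those geometries. How high is the barrier at each level for this one saddle point? What reaction energy does each level give? And how far does each barrier stand from the one at the geometry's own level?

The level is B3LYP-D3(BJ)/def2-SVP in the gas phase, the energies are given in electronic energy and a barrier is counted from the separated molecules, unless something else is named. The step carries a 10.6 kcal/mol barrier above the separated molecules, in electronic energy at B3LYP-D3(BJ)/def2-SVP in the gas phase. The first single point on these structures yields a 16.4 kcal/mol barrier above the separated molecules, in electronic energy at B3LYP-D3(BJ)/def2-TZVP//B3LYP-D3(BJ)/def2-SVP in the gas phase. The second yields a 7.6 kcal/mol barrier above the separated molecules, in electronic energy at PBE0-D3(BJ)/def2-SVP//B3LYP-D3(BJ)/def2-SVP in the gas phase. The third gives a 12.2 kcal/mol barrier above the separated molecules, in electronic energy at PBE0-D3(BJ)/def2-TZVP//B3LYP-D3(BJ)/def2-SVP in the gas phase. The fourth gives a 14.4 kcal/mol barrier above the separated molecules, in electronic energy at ωB97M-V/def2-TZVP//B3LYP-D3(BJ)/def2-SVP in the gas phase.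

Now the reaction energies, taken in the same sequence of levels. We begin with a reaction energy that comes to -12.6 kcal/mol between the separate, relaxed molecules of the two sides, in electronic energy at B3LYP-D3(BJ)/def2-SVP in the gas phase. Next on the board comes a reaction energy that comes to -4.6 kcal/mol between the separate, relaxed molecules of the two sides, in electronic energy at B3LYP-D3(BJ)/def2-TZVP//B3LYP-D3(BJ)/def2-SVP in the gas phase. Then we write a reaction energy that comes to -21.1 kcal/mol between the separate, relaxed molecules of the two sides, in electronic energy at PBE0-D3(BJ)/def2-SVP//B3LYP-D3(BJ)/def2-SVP in the gas phase. Beneath it stands a reaction energy that comes to -14.9 kcal/mol between the separate, relaxed molecules of the two sides, in electronic energy at PBE0-D3(BJ)/def2-TZVP//B3LYP-D3(BJ)/def2-SVP in the gas phase. The column closes with a reaction energy that comes to -15.2 kcal/mol between the separate, relaxed molecules of the two sides, in electronic energy at ωB97M-V/def2-TZVP//B3LYP-D3(BJ)/def2-SVP in the gas phase.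

We return to the barriers and set each single point against the geometry's own level. For the first single point, in electronic energy in the gas phase, the change from B3LYP-D3(BJ)/def2-SVP to B3LYP-D3(BJ)/def2-TZVP//B3LYP-D3(BJ)/def2-SVP raises the barrier, counted from the separated molecules, by 5.8 kcal/mol. For the second, in electronic energy in the gas phase, the change from B3LYP-D3(BJ)/def2-SVP to PBE0-D3(BJ)/def2-SVP//B3LYP-D3(BJ)/def2-SVP lowers the barrier, counted from the separated molecules, by 3.0 kcal/mol. With the third, in electronic energy in the gas phase, the change from B3LYP-D3(BJ)/def2-SVP to PBE0-D3(BJ)/def2-TZVP//B3LYP-D3(BJ)/def2-SVP raises the barrier, counted from the separated molecules, by 1.6 kcal/mol. And for the fourth, in electronic energy in the gas phase, the change from B3LYP-D3(BJ)/def2-SVP to ωB97M-V/def2-TZVP//B3LYP-D3(BJ)/def2-SVP raises the barrier, counted from the separated molecules, by 3.8 kcal/mol.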